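The step drawn as `[CH:1](=[CH2:9])CN(C(c1c(nn2ccccc12)O)=O)c1c(cc(Oc2ccccc2)c([c:3]1)C)O[C@@H](C)CCC>>c1ccc(Oc2c(C)[c:3]3c(N(C[C@@H:1]3[CH2:9])C(c3c(nn4c3cccc4)O)=O)c(c2)O[C@H](CCC)C)cc1` requires one new bond, C1-C3, while C9-C1 becomes a single bond. As drawn, the step is a closure of a five-membered ring by an aryl radical on an allyl group. C3 is the ring carbon that carries no substituent; one of its ring neighbours bears the methyl group and the other bears the amide nitrogen. That nitrogen carries the allyl group, whose inner carbon is C1 and whose terminal methylene is C9, and also the acyl group of the fused bicyclic heterocycle. The same benzene ring bears a phenoxy group and a branched alkoxy group, neither of them on a reacting atom. In the product, C3 is bonded to C1, and C1 is a stereocentre bearing C9, a methylene radical carbon outside the new ring.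

The drawn structures leave the geometry of the transition state open. How long is C1-C3 there, and how much has C9-C1 stretched? The optimised transition state has a C1-C3 length of 2.27 Å in the transition state and C9-C1 measuring 1.35 Å in the transition state. On either side of it stand C9-C1 measuring 1.32 Å in the path's first minimum and C9-C1 measuring 1.48 Å at the path's end. Beside the latter comes C1-C3 measuring 1.53 Å at the end of the path.

How high does the barrier lie, and where does the step finish in energy? For the energies, gas-phase free energy (298 K and 1 atm, low modes after Grimme) is meant, measured from the minimum on the reactant side. The origin of both energies and geometries is a neural network potential named OrbMol v2. The climb to the transition state comes out as a 3.8 kcal/mol barrier. The balance of the whole step is a -30.0 kcal/mol reaction energy from the first minimum to the last. The path started from a single starting conformer. The potential was fitted to ωB97M-V with def2-TZVPD.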